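What does this thiono compound do along its reaction path, and how high is the climb?

Let us go slowly and read the drawing before anything else: `C[C:1]([O:9][CH2:7][C:3](c1ccc(C(F)(F)F)cc1)=[CH2:4])=[S:8]>>C[C:1](=[O:9])[S:8][CH2:4][C:3](c1ccc(C(F)(F)F)cc1)=[CH2:7]`. C1 carries a methyl group, a double bond to S8 and a single bond to O9. O9 is joined to the methylene carbon C7, and C7 is joined to C3. C3 bears a benzene ring with a trifluoromethyl group on it, and it has a double bond to the methylene end C4. So S8 and C4 stand at the two ends of a chain that runs through C1, O9, C7 and C3.

Comparing the two sides of the drawing, S8-C4 forms and O9-C7 breaks. C1-O9 rises to a double bond and S8-C1 drops to a single bond. C7-C3 rises to a double bond and C3-C4 drops to a single bond.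

As drawn, from left to right, this step is a concerted [3,3] rearrangement of an O-allylic thiono compound to the S-allylic thiolo compound.

Now for what one might foresee from these structures alone. The forecaster reasoned that trading the carbon-sulfur double bond for a carbon-oxygen double bond should release a lot of energy and that the transition state should therefore come early. The forecaster pictured S8 reaching for C4 with its lone pairs. It argued that O9-C7 would be the stronger bond and that its breaking should trail the forming of S8-C4. The forecaster thought the chair arrangement should keep the barrier near the low end for shifts of this sort. It expected a single concerted stage with no intermediate.

Two conventions will help you read the path. Here, energies are given in electronic energy at B3LYP-D3(BJ)/def2-SVP in the gas phase, unless something else is named, and a barrier is counted from the minimum at the reactant end of the path. Also, the charges are IAO charges and the bond orders are of Wiberg's kind, in the IAO basis.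

Where does the transition state lie? The transition state comes at 32% of the stretch of the path in which the bonds change. S8-C4 and O9-C7 are the bonds to look at there: at 32% of the stretch of the path in which the bonds change the electronic energy at B3LYP-D3(BJ)/def2-SVP in the gas phase is 29.0 kcal/mol above the minimum at the reactant end of the path, with S8-C4 at 2.57 Å (bond order 0.31), O9-C7 at 1.88 Å (0.44).

How high is that climb? It comes out as a 32.6 kcal/mol barrier in electronic energy above the minimum at the reactant end of the path at ωB97M-V/def2-TZVP//B3LYP-D3(BJ)/def2-SVP in the gas phase. Beside it stands a 29.0 kcal/mol barrier in electronic energy above the minimum at the reactant end of the path at B3LYP-D3(BJ)/def2-SVP in the gas phase. The blind forecast of 25.0 kcal/mol for the barrier in electronic energy above the minimum at the reactant end of the path at B3LYP-D3(BJ)/def2-SVP in the gas phase came out 4.0 kcal/mol too low.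

On where the saddle point stands, the blind forecast that the transition state would be early does not hold: judged by how far the bond changes have come at the transition state, 41% on average (under 40% early, over 60% late), the transition state is central; the per cent of the stretch says where it lies on the way, which is another measure.

Now the sequence. The blind forecast that S8-C4 would change before O9-C7 along the path is one that the numbers lean against: the bond orders put the breaking of O9-C7 ahead, though not by enough on every measure for a firm call.

Next, read S8-C4 and O9-C7 again: at 74% of the stretch of the path in which the bonds change the electronic energy at B3LYP-D3(BJ)/def2-SVP in the gas phase is 15.6 kcal/mol above the minimum at the reactant end of the path, with S8-C4 at 2.20 Å (bond order 0.75), O9-C7 at 2.32 Å (0.08). The point at 74% of that stretch is not the path's end: its energy stands 27.3 kcal/mol above the minimum at the product end of the path. The calculation gives a reaction energy of -11.7 kcal/mol in electronic energy between the minima at the two ends of the path at B3LYP-D3(BJ)/def2-SVP in the gas phase. The blind forecast that the path would run in one stage holds: the path runs in one stage.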